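Drawn with its labels, the step reads `C1N(CCN(C1)c1c(Cl)c(ccc1)Cl)C/C([C:5](=O)[O-:6])=C\c1ccccc1.C[CH2:9][Br:8]>>C(/[C:5](=O)[O:6][CH2:9]C)(CN1CCN(c2cccc(Cl)c2Cl)CC1)=C\c1ccccc1.[Br-:8]`. On the left, O6 carries the negative charge and sits on C5, which also bears a second oxygen and an alkene carbon. That alkene carbon holds a methylene group joined to a ring nitrogen, and its partner in the double bond carries a phenyl ring. C9 is the methylene carbon of the bromoethane, bonded to a methyl group and to Br8. On the right, O6-C9 is a new bond, C9-Br8 is lost, and Br8 is a bromide anion.

In kind, the step is a substitution of halide by a carboxylate.

How high is the barrier of this step, and is that height one number? For the figures here, take the setting: gas-phase electronic energy, with barriers measured from the separated molecules, except where stated. The source of both energies and geometries is a neural network potential named OrbMol v2. This step has a barrier that comes to 3.0 kcal/mol in electronic energy above the separated molecules. One starting conformer stands behind the barrier.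

What becomes of that number once the bare electronic energy gives way to free energy? The low modes enter after Grimme: the entropy of each vibration lies between that of a harmonic oscillator and that of a free rotor, the softer the vibration, the closer to the rotor, while zero-point energy and enthalpy stay harmonic. The barrier from the separated molecules grows by 12.7 kcal/mol when free energy (low modes treated after Grimme, 298 K, 1 atm) is used instead of electronic energy. The step now carries a barrier that comes to 15.7 kcal/mol in free energy above the separated molecules.

From where is the barrier counted? A step with two partners offers two zeros, and the count can begin from either of them. The electronic barrier is 12.5 kcal/mol higher from the two partners' complex than from the isolated molecules. Electronic energy shows a barrier that comes to 15.5 kcal/mol in electronic energy above the complex of the two partners. Free energy shows a barrier that comes to 16.2 kcal/mol in free energy above the two partners' complex. The potential aims to copy ωB97M-V with def2-TZVPD.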